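Student: In `C[C:3](=O)[O:7]/[CH:2]=[N:5]/C1CCCC1>>C[C:3](=O)[N:5](C1CCCC1)[CH:2]=[O:7]`, how high is the barrier for moving the acetyl group from oxygen to nitrogen, and what does the transition state look like?

Tutor: Let us begin with what a forecaster working blind could see, and what it could not. It could see the two structures, the bonds that change, the level and the medium. It could see no number from the calculation. So we shall read the drawing in the same way.

As drawn, from left to right, this step is a Mumm rearrangement.

On the left, C3 carries a methyl group and a carbonyl oxygen, and it is joined to O7. O7 is joined to C2, which bears one hydrogen, and C2 is double-bonded to N5. N5 carries the cyclopentyl ring. On the right, N5 holds three groups: the acetyl group built around C3, the cyclopentyl ring and C2. C2 now has O7 as its carbonyl oxygen. So N5-C3 forms and O7-C3 breaks. C2-N5 drops to a single bond and C2-O7 rises to a double bond.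

From these structures the forecaster reasoned that the lone pair on nitrogen would add to the carbonyl carbon and that the ester oxygen would depart in the same motion. It reasoned that the angles forced on the carbonyl carbon would be poor for attack, and that this would push the barrier up. The forecaster thought the cyclopentyl substituent would make the nitrogen a reasonably good nucleophile. The forecaster argued that forming the carbon-oxygen double bond at C2 would help the oxygen leave. It also expected the barrier to sit under that of a plain uncatalysed ester aminolysis because the migration would be cyclic and preorganised.

At the transition state both partial bonds should be long and comparable. The forming nitrogen-carbon bond should be somewhat longer than the breaking carbon-oxygen bond. The forecaster reasoned that the carbonyl carbon would have only begun to pyramidalise and that the strong carbon-oxygen single bond would resist stretching. The downhill overall change should pull the transition state slightly toward the reactant. Even so, the forecaster concluded that the bond changes would sit near the middle of the path and that the transition state would be central.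

Now to the energies, and to the convention behind them: the level is ωB97X-D/def2-TZVP//B3LYP-D3(BJ)/def2-SVP in the gas phase and the energies are given in electronic energy, unless something else is named; a barrier is counted from the reactant at its lowest located minimum. For the whole change from left to right, the calculation has a -15.4 kcal/mol reaction energy in electronic energy between the separate, relaxed molecules of the two sides at ωB97X-D/def2-TZVP//B3LYP-D3(BJ)/def2-SVP in the gas phase.

How high is the climb, then? Keeping the structures of the saddle point and of the minima on both sides as B3LYP-D3(BJ)/def2-SVP gave them, the barrier in electronic energy above the reactant at its lowest located minimum in the gas phase is 23.4 kcal/mol at B3LYP-D3(BJ)/def2-SVP, 26.0 kcal/mol at B3LYP/6-31G(d), 27.3 kcal/mol at M06-2X/6-311+G(d,p), 25.4 kcal/mol at ωB97M-V/def2-TZVP and 25.1 kcal/mol at ωB97X-D/def2-TZVP. The blind forecast of 27.0 kcal/mol for the barrier in electronic energy above the reactant at its lowest located minimum at ωB97X-D/def2-TZVP//B3LYP-D3(BJ)/def2-SVP in the gas phase was 1.9 kcal/mol too high, which counts as a hit.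

Now the geometry around C3. On the oxygen side the path opens with an O7-C3 distance of 1.39 Å at the reactant end of the path, and then comes an O7-C3 distance of 1.79 Å at the transition state. The forecast of 1.80 Å for O7-C3 was 0.01 Å too long, which counts as a hit.

On the nitrogen side, the optimised structure has an N5-C3 distance of 1.92 Å. The forecast of 1.92 Å for N5-C3 was exactly right, which counts as a hit. The path closes with an N5-C3 distance of 1.42 Å at the product end of the path.

Now charges and bond orders. The charges are IAO charges and the bond orders are of Wiberg's kind, in the IAO basis, at B3LYP-D3(BJ)/def2-SVP. Among the charges, the path runs from O7 with a charge of -0.32 e at the reactant end of the path to O7 with a charge of -0.43 e at the transition state. For the nitrogen, it runs from N5 with a charge of -0.33 e at the reactant end of the path to N5 with a charge of -0.29 e at the transition state. For the carbonyl carbon, it runs from C3 with a charge of 0.53 e at the reactant end of the path to C3 with a charge of 0.50 e at the transition state.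

The computed structure has a bond order of 0.41 for N5-C3 beside a bond order of 0.46 for O7-C3. At C2 stand a bond order of 1.32 for C2-O7 and a bond order of 1.60 for C2-N5. N5-C3 has made 38% of its change in bond order, and O7-C3 has made 53% of its change in bond order. The two forming and breaking bonds have made 45% of their change in bond order on average, with a synchronicity of 0.83 at the transition state. The blind forecast that the transition state would be central holds: this is a central transition state.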